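`C=C/[CH:8]=[N+:5](/C)[CH2-:7].C[C:3]#[C:2]Br`

Look at the ring of five atoms in which everything happens: C8, N5 and C7 from one partner, C2 and C3 from the other. The three-atom partner is `C=C/[CH:8]=[N+:5](/C)[CH2-:7]`. You see a positive nitrogen, N5, with a negative methylene carbon, C7, on one side and C8 on the other side; C8 also carries a vinyl group, and N5 carries a methyl group. The two-atom partner is the alkyne `C[C:3]#[C:2]Br`, with bromine on C2 and a methyl group on C3.

What has to happen to reach `C=C[C@@H:8]1[N:5](C)[CH2:7][C:2](Br)=[C:3]1C`? Two bonds form. C8-C3 is a new bond, and C7-C2 is a new bond. Inside the alkyne, the triple bond between C3 and C2 ends as the double bond of the product ring; inside the three-atom partner, the double bond between C8 and N5 ends as a single bond. The product is drawn as a five-membered ring with an uncharged nitrogen.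

That leaves you with three questions. Where on the path does the transition state lie? How high is it? And do the two new bonds close together or one after the other?

You need conventions for what follows. For the energies, the level is B3LYP-D3(BJ)/def2-SVP in the gas phase and the energies are given in electronic energy, unless something else is named; a barrier is counted from the complex of the two partners. For the bonding, charges are IAO charges and bond orders are Wiberg bond orders in the IAO basis.

Now walk along the path from the reactant end. Where is the top of the hill? In the calculation, the transition state lies at 18% of the stretch of the path in which the bonds change. Keep your eye on the two gaps between the partners, the one at the methylene end and the one at the vinyl-bearing end: 18% into the stretch of the path in which the bonds change, the electronic energy at B3LYP-D3(BJ)/def2-SVP in the gas phase stands at 4.6 kcal/mol above the complex of the two partners; C8-C3 is 2.82 Å long (bond order 0.11), C7-C2 is 2.41 Å long (0.21).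

How high is that, stated as a barrier? The climb comes out as a 4.6 kcal/mol barrier in electronic energy above the complex of the two partners at B3LYP-D3(BJ)/def2-SVP in the gas phase. A single-point energy on the same geometry yields a 6.3 kcal/mol barrier in electronic energy above the complex of the two partners at ωB97M-V/def2-TZVP//B3LYP-D3(BJ)/def2-SVP in the gas phase.

Next, the sequence. You have two bonds to watch, each with its own midpoint on the path. For the methylene end, C7-C2 is half changed at 35% of the stretch of the path in which the bonds change. For the other end, C8-C3 is half changed at 67% of that stretch. As for the sequence, along the path C8-C3 lags behind C7-C2.

Does that mean a stop on the way, with an intermediate between the two closures? By the computed profile, the path runs in one stage.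

Finally, move on toward the product end and look at the same two contacts once more, together with the energy: 74% into the stretch of the path in which the bonds change, the electronic energy at B3LYP-D3(BJ)/def2-SVP in the gas phase stands at 33.5 kcal/mol below the complex of the two partners; C8-C3 is 2.12 Å long (bond order 0.58), C7-C2 is 1.55 Å long (0.95).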